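On the board stands the drawing that the forecaster started from: `[CH:8]#[N+:6][NH-:5].C[C:1]#[C:7]c1cccc(F)c1>>C[c:1]1[cH:8][n:6][nH:5][c:7]1-c1cccc(F)c1`. The forecaster's first thought on seeing it is that the two end atoms of the three-atom chain, C8 and N5, should add across the triple bond in one transition state. Both C8-C1 and N5-C7 should form there, and the five-membered ring should close directly. As drawn, from left to right, this step is a 1,3-dipolar cycloaddition of a nitrile imine to an alkyne. Partner A is `[CH:8]#[N+:6][NH-:5]`, which bears N5, N6 and C8, and partner B is `C[C:1]#[C:7]c1cccc(F)c1`, which bears C1 and C7. On the right of the drawing we see a five-membered ring with N5 and N6 side by side, the methyl group on C1 and the fluorophenyl ring on C7.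

The forecaster reasoned that swapping two pi bonds for two sigma bonds should make the step strongly exergonic. From that it expected an early transition state with both forming bonds still long. The forecaster pictured the nitrile imine as nucleophilic at its nitrogen end and electrophilic at its carbon end. It expected C7 to stabilise developing charge through the fluorophenyl ring, and it thought the methyl-bearing C1 the richer site in electrons. C8 should therefore pair naturally with C1. The forecaster concluded that the two bonds should come out at fairly similar distances, with C8-C1 slightly the shorter. For the height of the climb, the forecaster reasoned that an alkyne substituted at both ends should cost more than a terminal one. It also expected the free energy to carry an entropic cost for bringing two molecules together. Both costs would come on top of the electronic barrier of a nitrile imine adding to an alkyne.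

Now we open the calculation and take the geometry of the saddle point. The optimised structure has C8-C1 measuring 2.31 Å at the transition state. The forecast of 2.25 Å for C8-C1 was 0.06 Å too short, which counts as a hit. On the nitrogen side the calculation has N5-C7 measuring 2.47 Å. The forecast of 2.32 Å for N5-C7 was 0.15 Å too short, which counts as a hit. For scale we turn to the other end of the path, with C8-C1 measuring 1.42 Å at the product end of the path and N5-C7 measuring 1.37 Å.

We need a yardstick for the electrons: the charges are IAO charges and the bond orders are of Wiberg's kind, in the IAO basis, at B3LYP-D3(BJ)/def2-SVP. For the two new bonds the saddle point shows a bond order of 0.24 for C8-C1 at the transition state and a bond order of 0.17 for N5-C7. C8-C1 has made 18% of its change in bond order, and N5-C7 has made 14% of its change in bond order. The two forming bonds have made 16% of their change in bond order on average, with a synchronicity of 0.88 at the transition state. On where the saddle point sits, the blind forecast that the transition state would be early holds: the saddle point is early. Among the bonds already drawn we read a bond order of 1.51 for N6-N5 at the transition state, a bond order of 2.13 for C8-N6 and a bond order of 2.51 for C1-C7. Some charge has moved between the partners at this point: partner A has given up 0.05 e of charge at the transition state, and partner B has taken up 0.05 e of charge at the transition state.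

Before we talk energies, we settle the convention: unless something else is named, barriers are counted from the separated molecules and given in free energy (harmonic, 1 atm), in the gas phase, at B3LYP-D3(BJ)/def2-TZVP//B3LYP-D3(BJ)/def2-SVP. The frontier orbitals come next: the gap from the HOMO of partner B to the LUMO of partner A at B3LYP-D3(BJ)/def2-SVP, 5.7 eV, is larger than the gap from the HOMO of partner A to the LUMO of partner B at B3LYP-D3(BJ)/def2-SVP, 5.4 eV. Deforming the partners has its price, and the electronic distortion energy of partner A at B3LYP-D3(BJ)/def2-SVP in the gas phase, 10.4 kcal/mol, is larger than that of partner B, 8.2 kcal/mol. Against that stands an electronic interaction energy of -10.6 kcal/mol between the two distorted partners at the transition state at B3LYP-D3(BJ)/def2-SVP in the gas phase. The 10.4 kcal/mol of electronic energy to distort partner A, the 8.2 kcal/mol of electronic energy to distort partner B and the electronic interaction energy of -10.6 kcal/mol between them add up to the barrier of 8.0 kcal/mol in electronic energy above the separated molecules at B3LYP-D3(BJ)/def2-SVP in the gas phase. Across the whole step we find a reaction energy of -77.5 kcal/mol at B3LYP-D3(BJ)/def2-TZVP//B3LYP-D3(BJ)/def2-SVP in the gas phase, in free energy (harmonic, 1 atm), between the separate, relaxed molecules of the two sides. The last number on our board is a 23.2 kcal/mol barrier at B3LYP-D3(BJ)/def2-TZVP//B3LYP-D3(BJ)/def2-SVP in the gas phase, in free energy (harmonic, 1 atm), above the separated molecules. The blind forecast of 25.0 kcal/mol for the barrier in free energy (harmonic, 1 atm) above the separated molecules at B3LYP-D3(BJ)/def2-TZVP//B3LYP-D3(BJ)/def2-SVP in the gas phase was 1.8 kcal/mol too high, which counts as a hit.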